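We put the step on the board: `O=[S@@:5]1[CH2:1][CH:8]=[CH:9][C@@H:6](c2ccccn2)[O:7]1>>O=[S:5]=[O:7].c1ccc(/[CH:6]=[CH:9]\[CH:8]=[CH2:1])nc1`. C6 carries the pyridyl ring and O7, and C9 stands next to it. C1 is a methylene end bonded to S5, and C8 stands next to it. S5 bears a second oxygen outside the ring. The drawn ring has six atoms: S5, C1, C8, C9, C6 and O7. Two bonds must break, C1-S5 and C6-O7. On the product side C1-C8 rises to a double bond, C9-C6 rises to a double bond, O7-S5 rises to a double bond and C8-C9 drops to a single bond.

As drawn, from left to right, this step is a retro-hetero-Diels-Alder loss of sulfur dioxide from a sultine to a diene.

What barrier should we pencil in? The forecaster reasoned that this ring should be fragile. It argued that the carbon-oxygen bond would be the weak link and that sulfur dioxide would be an excellent leaving fragment. The forecaster inferred its number for the barrier from those two points. The forecaster reasoned that two single bonds would be traded for the new pi bond of the diene, the sulfur-oxygen double bond and extra conjugation with the pyridyl ring. It expected those gains to nearly compensate, and it expected the separated products to lie above the reactant in electronic energy.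

Now we need numbers, and we agree on the terms first. The level is ωB97M-V/def2-TZVP//B3LYP-D3(BJ)/def2-SVP in the gas phase, the energies are given in electronic energy and a barrier is counted from the reactant at its lowest located minimum, unless something else is named. The transition state computed for this step is the endo one.

For the saddle point of this step the calculation gives a barrier of 28.6 kcal/mol at ωB97M-V/def2-TZVP//B3LYP-D3(BJ)/def2-SVP in the gas phase, in electronic energy, above the reactant at its lowest located minimum. The blind forecast of 27.0 kcal/mol for the barrier in electronic energy above the reactant at its lowest located minimum at ωB97M-V/def2-TZVP//B3LYP-D3(BJ)/def2-SVP in the gas phase came out 1.6 kcal/mol too low, which counts as a hit.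

Other kinds of energy can stand beside that figure on the board. The first neighbour is a barrier of 27.0 kcal/mol at ωB97M-V/def2-TZVP//B3LYP-D3(BJ)/def2-SVP in the gas phase, in electronic energy with zero-point energy, above the reactant at its lowest located minimum. With free energy we have a barrier of 27.1 kcal/mol at ωB97M-V/def2-TZVP//B3LYP-D3(BJ)/def2-SVP in the gas phase, in free energy (harmonic, 1 atm), above the reactant at its lowest located minimum.

The treatment of low modes after Grimme lets each vibration's entropy lie between that of a harmonic oscillator and that of a free rotor, closer to the rotor the softer the vibration, while zero-point energy and enthalpy stay harmonic. That treatment gives a barrier of 27.0 kcal/mol at ωB97M-V/def2-TZVP//B3LYP-D3(BJ)/def2-SVP in the gas phase, in free energy (low modes after Grimme, 1 atm), above the reactant at its lowest located minimum.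

The standard state is the remaining choice. On the harmonic side we note a barrier of 27.1 kcal/mol at ωB97M-V/def2-TZVP//B3LYP-D3(BJ)/def2-SVP in the gas phase, in free energy (harmonic, 1 M), above the reactant at its lowest located minimum.

Now we keep the geometries and vary the method. On the geometries optimised at B3LYP-D3(BJ)/def2-SVP, the saddle point's and those of the minima on both sides, the barrier in electronic energy above the reactant at its lowest located minimum in the gas phase comes to 21.9 kcal/mol at B3LYP-D3(BJ)/def2-SVP, 21.8 kcal/mol at B3LYP/6-31G(d), 23.4 kcal/mol at PBE0-D3(BJ)/def2-TZVP, 26.4 kcal/mol at ωB97X-D/def2-TZVP and 28.6 kcal/mol at ωB97M-V/def2-TZVP.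

A continuum medium comes last on our board. At B3LYP-D3(BJ)/def2-SVP, in electronic energy, a conductor-like polarizable continuum model of acetonitrile in place of the gas phase lowers the barrier, counted from the reactant at its lowest located minimum, by 1.3 kcal/mol.

So where does the step lead? The path has a 1.8 kcal/mol reaction energy at ωB97M-V/def2-TZVP//B3LYP-D3(BJ)/def2-SVP in the gas phase, in electronic energy, between the minima at the two ends of the path. The products show a 9.1 kcal/mol reaction energy at ωB97M-V/def2-TZVP//B3LYP-D3(BJ)/def2-SVP in the gas phase, in electronic energy, between the separate, relaxed molecules of the two sides. The blind forecast of 5.0 kcal/mol for the reaction energy in electronic energy between the separate, relaxed molecules of the two sides at ωB97M-V/def2-TZVP//B3LYP-D3(BJ)/def2-SVP in the gas phase came out 4.1 kcal/mol too low.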